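In `C[c:9]1[n:2][n:3](-c2cccc(-c3ccco3)c2)[c:4](=O)[o:7]1>>C[C:9]#[N+:2][N-:3]c1cccc(-c2ccco2)c1.O=[C:4]=[O:7]`, the bonds that have to be broken are C9-O7 and N3-C4, and the remaining changes among the labelled atoms are changes of bond order. As drawn, from left to right, this step is a loss of carbon dioxide from a 1,3,4-oxadiazol-2(3H)-one to a nitrile imine. The reactant `C[c:9]1[n:2][n:3](-c2cccc(-c3ccco3)c2)[c:4](=O)[o:7]1` is built on a five-membered ring of two carbons, two nitrogens and one oxygen. Going round the ring, C9 is joined to N2, N2 to N3, N3 to C4, C4 to O7, and O7 back to C9. C9 carries a methyl group and, in the valence structure of the ring, a double bond to N2. C4 is a carbonyl carbon: it bears an exocyclic oxygen and stands between N3 and O7. N3 bears an aryl substituent, a benzene ring whose position meta to N3 carries a furan ring, joined through the furan carbon next to the furan oxygen. N2 and O7 bear no substituent. The methyl group stays on C9 and the aryl substituent stays on N3, and neither group has a bond among those that change. Breaking C9-O7 and N3-C4 cuts the ring at two places and divides it into two fragments, one holding C4 and O7, the other holding C9, N2 and N3. The fragment of C4 and O7 leaves as `O=[C:4]=[O:7]`, where C4-O7 rises to a double bond and C4 bears two double bonds to oxygen. The other fragment is `C[C:9]#[N+:2][N-:3]c1cccc(-c2ccco2)c1`, where C9-N2 rises to a triple bond, N2 bears a formal positive charge and N3 a formal negative charge. Electronic energies in the gas phase, barriers from the reactant at its lowest located minimum; both levels on geometries from B3LYP-D3(BJ)/def2-SVP. 54.1 kcal/mol at B3LYP-D3(BJ)/def2-SVP, 59.7 kcal/mol at ωB97M-V/def2-TZVP: this step's barrier moves by +5.6 kcal/mol between the two. The class's own record, 54 steps computed alike: a median move of +5.6 kcal/mol, eight of ten from +5.1 kcal/mol to +6.7 kcal/mol: this step lies inside that span. Add the class's median to a barrier at B3LYP-D3(BJ)/def2-SVP: in eight of ten or more of these steps the sum lay within 1.1 kcal/mol of the barrier at ωB97M-V/def2-TZVP; on a next step of the class allow for as much. For this step too the sum came within the allowance: 59.7 kcal/mol, 0.0 kcal/mol from its barrier at ωB97M-V/def2-TZVP; taken as it is, the barrier at B3LYP-D3(BJ)/def2-SVP misses that at ωB97M-V/def2-TZVP by 5.6 kcal/mol; this step is one of the 54 steps counted.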